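In `[CH:4]#[N+:5][O-:1].C/[CH:6]=[N:7]/c1ccccc1>>C[C@@H:6]1[O:1][N:5]=[CH:4][N:7]1c1ccccc1`, C4 of the nitrile oxide carries one hydrogen, C6 of the imine bears a methyl group and a hydrogen, and N7 bears a phenyl group. The step drawn here, read from left to right, is a 1,3-dipolar cycloaddition of a nitrile oxide to an imine. The nitrile oxide `[CH:4]#[N+:5][O-:1]` is a chain of three heavy atoms: C4 is joined to N5 by a triple bond, and N5, with a formal positive charge, is joined to O1, with a formal negative charge. The two ends of this chain, C4 and O1, are the atoms that take up new partners. The imine `C/[CH:6]=[N:7]/c1ccccc1` is drawn with the E configuration, with the methyl group on the carbon end of C6-N7 and the phenyl group on the nitrogen end. The phenyl ring carries no further substituent. The double bond of the imine is the two-atom partner in the step. The pairing as drawn joins oxygen to carbon and carbon to nitrogen: O1-C6 forms, and C4-N7 forms. Two bonds form and none breaks. C4-N5 drops to a double bond, and N7-C6 drops to a single bond. The product `C[C@@H:6]1[O:1][N:5]=[CH:4][N:7]1c1ccccc1` is a five-membered ring of O1, N5, C4, N7 and C6 that has lost the formal charges. In this ring C4 bears its hydrogen, N7 bears the phenyl group, and C6 is a stereocentre with its methyl group and hydrogen, drawn as one enantiomer. On geometries from B3LYP-D3(BJ)/def2-SVP throughout: electronic energies in the gas phase, with barriers from the separated molecules. The barrier of this step: 14.6 kcal/mol at B3LYP/def2-SVP; 8.0 kcal/mol at B3LYP-D3(BJ)/def2-SVP; the move, -6.6 kcal/mol. In its class, 57 steps computed alike, the same change comes to -7.9 kcal/mol in the median and to between -9.2 kcal/mol and -5.7 kcal/mol in eight of ten: this step lies inside that span. The barrier at B3LYP/def2-SVP with the class's median added came within 2.2 kcal/mol of the barrier at B3LYP-D3(BJ)/def2-SVP in eight of ten or more of these steps: allow for as much on a next step of the class. For this step too the sum came within the allowance: 6.7 kcal/mol, 1.3 kcal/mol from its barrier at B3LYP-D3(BJ)/def2-SVP; without the median added the miss is 6.6 kcal/mol; this step is itself among the 57 steps counted.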